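`Clc1cccc(/[CH:2]=[CH:5]\[CH2:4][SiH3:8])c1`

Si8-C2 has to form and Si8-C4 has to break in `Clc1cccc(/[CH:2]=[CH:5]\[CH2:4][SiH3:8])c1>>Clc1cccc([C@@H:2]([SiH3:8])[CH:5]=[CH2:4])c1`. In the reactant the silyl group stands on C4, a methylene carbon, and C5 joins C4 to C2, which carries the chlorophenyl ring. C5-C2 is the double bond there. On the product side the silyl group stands on C2, C5-C2 drops to a single bond and C4-C5 rises to a double bond, so C4 is now a methylene end. C2 then bears four different groups: hydrogen, silyl, vinyl and the chlorophenyl ring, and the product is drawn with one configuration at that carbon. The ring and its chlorine stay as they are, and the two sides hold the same atoms. The step drawn here, read from left to right, is a 1,3-silyl shift of an allylsilane.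

Si8 leaves C4 and arrives at C2, and C5 stands in the chain that links those two carbons. Si8 is the atom to follow along the path. Barriers are counted from the minimum at the reactant end of the path; unless something else is named they are given in electronic energy, in the gas phase, at B3LYP-D3(BJ)/def2-SVP. The bond orders are of Wiberg's kind, in the IAO basis and the charges are IAO charges. The atoms to look at are Si8, C2 and C4: at 2% of the stretch of the path in which the bonds change the electronic energy at B3LYP-D3(BJ)/def2-SVP in the gas phase is 17.3 kcal/mol above the minimum at the reactant end of the path, with Si8-C2 at 2.82 Å (bond order 0.04), Si8-C4 at 1.95 Å (0.81).

The next landmark on the path is the saddle point. Where does the transition state lie? The transition state lies at 45% of the stretch of the path in which the bonds change.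

How high does it stand? The calculation finds a 47.2 kcal/mol barrier in electronic energy above the minimum at the reactant end of the path at B3LYP-D3(BJ)/def2-SVP in the gas phase. Beside it stands a 47.6 kcal/mol barrier in electronic energy above the minimum at the reactant end of the path at ωB97M-V/def2-TZVP//B3LYP-D3(BJ)/def2-SVP in the gas phase.

Two bonds at one silicon atom leave room for more than one sequence. How far have they moved at the saddle point? The two forming and breaking bonds have made 49% of their change in bond order at the transition state, on average: by that measure (under 40% early, over 60% late) it is central; where it lies on the way, in per cent of the stretch, is another measure.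

Do Si8-C4 and Si8-C2 change together or one after the other? Along the path Si8-C4 changes before Si8-C2. Si8-C4 reaches half of its change at 31% of the stretch of the path in which the bonds change, and Si8-C2 reaches half of its change at 61% of that stretch.

Which of the two has come further at the transition state? At the transition state, Si8-C2 is less advanced than Si8-C4.

The three atoms Si8, C2 and C4 come up once more: at 100% of the stretch of the path in which the bonds change the electronic energy at B3LYP-D3(BJ)/def2-SVP in the gas phase is 14.5 kcal/mol above the minimum at the reactant end of the path, with Si8-C2 at 1.95 Å (bond order 0.83), Si8-C4 at 2.95 Å (0.03).

At 100% of that stretch the path is not yet at its end: the energy there lies 10.4 kcal/mol above the minimum at the product end of the path. The calculation gives a reaction energy of 4.1 kcal/mol in electronic energy between the minima at the two ends of the path at B3LYP-D3(BJ)/def2-SVP in the gas phase.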